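I look at `C[N:2](C)[O:5][CH2:1]O` and at `C[N+:2](C)([O-:5])[CH2:1]O`, and I start where the forecaster started. The forecaster pictured a shift of a saturated carbon from oxygen to nitrogen across a nitrogen-oxygen bond that stays intact. I read the same off the drawing. C1 carries a hydroxyl group and sits on O5. N2 carries two methyl groups and is bonded to O5. In the product N2 has a formal positive charge and O5 a formal negative one. C1-N2 forms. C1-O5 breaks. Nothing else is asked to move.

Now the forecaster's route to a barrier. It reasoned that C1 would have to bridge N2 and O5 at the top of the path. The forecaster thought that the migrating carbon would be partly detached from both heteroatoms there. It expected a costly climb, since a carbon-oxygen bond would be given up while charge separation would build. The forecaster argued that the hydroxyl group on C1 should soften this somewhat through its lone pair, and that the methyl groups on nitrogen should help the nitrogen lone pair to reach C1.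

Next, the look of the saddle point. The forecaster judged the step to be uphill, so the transition state should resemble the charge-separated product. It expected both changing bonds to be stretched beyond normal bonding distance, with the forming bond expected to be the shorter of the two. The forecaster concluded that the transition state would be late.

I commit to that picture and go on to the computed geometry. I take the forming bond to begin with. The product end has a C1-N2 distance of 1.52 Å at the product end of the path, which is where this contact has to arrive. The optimised saddle point shows a C1-N2 distance of 1.83 Å at the transition state. The forecast of 1.90 Å for C1-N2 was 0.07 Å too long, which counts as a hit.

Then the breaking bond. It starts from a C1-O5 distance of 1.41 Å at the reactant end of the path. At the top of the path I find a C1-O5 distance of 1.91 Å at the transition state. For this length, the forecast of 2.00 Å for C1-O5 was 0.09 Å too long, which counts as a hit.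

How high is the climb? One convention before any energy: barriers are counted from the minimum at the reactant end of the path; unless something else is named they are given in electronic energy, in the gas phase, at M06-2X/def2-TZVP//B3LYP-D3(BJ)/def2-SVP. In the calculation the shift costs a barrier of 71.0 kcal/mol in electronic energy above the minimum at the reactant end of the path at M06-2X/def2-TZVP//B3LYP-D3(BJ)/def2-SVP in the gas phase. On the height, the blind forecast of 55.0 kcal/mol for the barrier in electronic energy above the minimum at the reactant end of the path at M06-2X/def2-TZVP//B3LYP-D3(BJ)/def2-SVP in the gas phase was 16.0 kcal/mol too low.

How far have the bonds come at that point? I need a yardstick: bond orders are Wiberg bond orders in the IAO basis and charges are IAO charges, at B3LYP-D3(BJ)/def2-SVP. The saddle point has C1-N2 with a bond order of 0.45 at the transition state and C1-O5 with a bond order of 0.36. Expressed as progress, C1-N2 stands at 52% of its change in bond order, and C1-O5 stands at 67% of its change in bond order. On average the two forming and breaking bonds stand at 59% of their change in bond order. As for the course of the change, along the path the bonds change in one stage. That leaves the place of the saddle point on the path: the blind forecast that the transition state would be late does not hold: the transition state is central.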